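Two bonds have to be made in `C/[N+:2]([CH2-:1])=[CH:6]/[C:3](C)=[O:9].CC(C)[C:8]#[CH:5]>>CC(C)[C:8]1=[CH:5][CH2:1][N:2](C)[C@@H:6]1[C:3](C)=[O:9]`: C6-C8 and C1-C5. None has to be broken outright. C8-C5 is a triple bond on the left and drops to a double bond on the right, and N2-C6 drops from a double bond to a single bond. C1 carries the formal negative charge and N2 the formal positive one. C8 bears the isopropyl group, and C6 bears the carbonyl group built on C3. The product holds a five-membered ring: C8, C5, C1, N2 and C6. The step drawn here, read from left to right, is a 1,3-dipolar cycloaddition of an azomethine ylide to an alkyne.

I commit to one set of structures. The saddle point, which has the C3-O9 carbonyl group s-cis to the reacting N2-C6 bond, and the minima on both sides were optimised at B3LYP-D3(BJ)/def2-SVP. Every other level is a single point on those structures. So I have two things to ask. How high is the barrier at each level? And how far does each of those barriers stand from the one at the level of the optimisation?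

The setting, unless another is named: electronic energy, B3LYP-D3(BJ)/def2-SVP, the gas phase, with a barrier measured from the separated molecules. I start there, and the calculation gives a barrier that comes to 3.0 kcal/mol in electronic energy above the separated molecules at B3LYP-D3(BJ)/def2-SVP in the gas phase. Now the single points, one at a time. The next entry is a barrier that comes to 11.1 kcal/mol in electronic energy above the separated molecules at B3LYP/6-31G(d)//B3LYP-D3(BJ)/def2-SVP in the gas phase. I move to another name and find a barrier that comes to 5.9 kcal/mol in electronic energy above the separated molecules at M06-2X/6-311+G(d,p)//B3LYP-D3(BJ)/def2-SVP in the gas phase. Then I take a barrier that comes to 2.0 kcal/mol in electronic energy above the separated molecules at PBE0-D3(BJ)/def2-SVP//B3LYP-D3(BJ)/def2-SVP in the gas phase. My last single point brings a barrier that comes to 6.8 kcal/mol in electronic energy above the separated molecules at ωB97X-D/6-311+G(d,p)//B3LYP-D3(BJ)/def2-SVP in the gas phase.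

What about the energy of the whole step? I keep the same sequence of levels. I begin with a reaction energy of -69.8 kcal/mol in electronic energy between the separate, relaxed molecules of the two sides at B3LYP-D3(BJ)/def2-SVP in the gas phase. Next I write down a reaction energy of -62.3 kcal/mol in electronic energy between the separate, relaxed molecules of the two sides at B3LYP/6-31G(d)//B3LYP-D3(BJ)/def2-SVP in the gas phase. Then comes a reaction energy of -69.1 kcal/mol in electronic energy between the separate, relaxed molecules of the two sides at M06-2X/6-311+G(d,p)//B3LYP-D3(BJ)/def2-SVP in the gas phase. After that I note a reaction energy of -79.6 kcal/mol in electronic energy between the separate, relaxed molecules of the two sides at PBE0-D3(BJ)/def2-SVP//B3LYP-D3(BJ)/def2-SVP in the gas phase. The list closes with a reaction energy of -72.5 kcal/mol in electronic energy between the separate, relaxed molecules of the two sides at ωB97X-D/6-311+G(d,p)//B3LYP-D3(BJ)/def2-SVP in the gas phase.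

Now I return to the barrier and take the differences, in the same sequence. From B3LYP-D3(BJ)/def2-SVP to B3LYP/6-31G(d)//B3LYP-D3(BJ)/def2-SVP the barrier, counted from the separated molecules, rises by 8.1 kcal/mol; both barriers are in electronic energy in the gas phase. I go on to the next one. From B3LYP-D3(BJ)/def2-SVP to M06-2X/6-311+G(d,p)//B3LYP-D3(BJ)/def2-SVP the barrier, counted from the separated molecules, rises by 2.9 kcal/mol; both barriers are in electronic energy in the gas phase. One more remains. From B3LYP-D3(BJ)/def2-SVP to ωB97X-D/6-311+G(d,p)//B3LYP-D3(BJ)/def2-SVP the barrier, counted from the separated molecules, rises by 3.8 kcal/mol; both barriers are in electronic energy in the gas phase.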